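Start at the reactant end of the path, with `COC(=O)[C:7]1=[C:3](C)[N:8](C)[C:9](=[O:4])[C:10]1=[O:2]` in front of you. The molecule is built on a five-membered ring. Walk round it and you meet C7, C3, N8, C9 and C10, and then you are back at C7. C9 and C10 each carry a carbonyl oxygen, O4 and O2. N8 and C3 each carry a methyl group, and C7 carries the methyl ester group. C7 and C3 share the double bond of the ring.

What comes out at the other end? Two molecules: carbon monoxide, `[C-:9]#[O+:4]`, made of C9 and O4, and the open chain `C/[N:8]=[C:3](\C)[C:7](=[C:10]=[O:2])C(=O)OC`. In that chain, C7 is doubly bonded to C10, C10 is doubly bonded to O2, and C3 is doubly bonded to N8, which keeps its methyl group.

So count the changes with me. Two bonds break, N8-C9 and C9-C10, and both are ring bonds. N8-C3 rises to a double bond. C10-C7 rises to a double bond. C7-C3 drops to a single bond. C9-O4 rises to a triple bond.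

What do you want to ask of this reaction? Where on the path does the transition state lie? Do N8-C9 and C9-C10 break together or one after the other? How many stages does the path have? And how high is the pass?

You need two conventions for the numbers. Energies are given in electronic energy at B3LYP-D3(BJ)/def2-SVP in the gas phase, unless something else is named, and a barrier is counted from the minimum at the reactant end of the path. Also, by bond order is meant the Wiberg bond order in the IAO basis.

Now put your finger on C9 and watch the two ring bonds that hold it. In the calculation, at 2% of the stretch of the path in which the bonds change the electronic energy at B3LYP-D3(BJ)/def2-SVP in the gas phase is 9.6 kcal/mol above the minimum at the reactant end of the path, with N8-C9 at 1.42 Å (bond order 1.05), C9-C10 at 1.72 Å (0.78).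

Next, move along the path to the saddle point. Where is it? The transition state lies at 59% of the stretch of the path in which the bonds change. Look at the same two ring bonds at that spot: at 59% of the stretch of the path in which the bonds change the electronic energy at B3LYP-D3(BJ)/def2-SVP in the gas phase is 48.2 kcal/mol above the minimum at the reactant end of the path, with N8-C9 at 2.10 Å (bond order 0.31), C9-C10 at 2.34 Å (0.20). How does that place the saddle point? Judged by how far the bond changes have come, the transition state is late.

And the order of the two breaking bonds? N8-C9 reaches half of its change at 40% of the stretch of the path in which the bonds change. For the other ring bond, C9-C10 reaches half of its change at 40% of that stretch.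

How many stages, then? The path runs in one stage.

That leaves the height of the pass. The calculation gives a barrier in electronic energy above the minimum at the reactant end of the path at B3LYP-D3(BJ)/def2-SVP in the gas phase that comes to 48.2 kcal/mol, and beside it stands a barrier in electronic energy above the minimum at the reactant end of the path at ωB97M-V/def2-TZVP//B3LYP-D3(BJ)/def2-SVP in the gas phase that comes to 45.2 kcal/mol.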